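`C/[C:5]([CH:1]=[CH2:2])=[CH:8]\COC/[CH:4]=[CH:9]/F`

A fluorine sits on C9 and a methyl group on C5 in the step drawn as `C/[C:5]([CH:1]=[CH2:2])=[CH:8]\COC/[CH:4]=[CH:9]/F>>C[C:5]1=[CH:1][CH2:2][C@@H:9](F)[C@@H:4]2COC[C@H:8]12`. C4 and C8 each carry a methylene, and the two methylenes are joined through one oxygen, which ties the alkene end of the chain to the diene end.

As drawn, from left to right, this step is an intramolecular Diels-Alder reaction.

What changes in the bonds? Two bonds form, C2-C9 and C8-C4. C1-C5 rises to a double bond, while C2-C1, C5-C8 and C9-C4 each drop to a single bond. The product `CC1=CC[C@@H](F)[C@@H]2COC[C@H]12` has a six-membered carbon ring fused to a five-membered ring that holds the oxygen.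

What should the structures alone promise? The forecaster reasoned that the fluorine would be a weak activator. One would expect the barrier to stay near that of an unactivated alkene meeting an alkyl-substituted diene. The forecaster reasoned that the methyl group would help a little. It judged that a cis-fused saddle point should cost little extra with a tether of three atoms. For the whole step, the forecaster reasoned that two pi bonds becoming two sigma bonds should release much energy. It expected the fused rings and the fluorine's move to a saturated carbon to offset part of that.

How high is the barrier, then? The level is ωB97M-V/def2-TZVP//B3LYP-D3(BJ)/def2-SVP in the gas phase, the energies are given in electronic energy and a barrier is counted from the reactant at its lowest located minimum, unless something else is named. With the ring fusion cis at the saddle point, the calculation gives a 29.6 kcal/mol barrier above the reactant at its lowest located minimum, in electronic energy at ωB97M-V/def2-TZVP//B3LYP-D3(BJ)/def2-SVP in the gas phase. The blind forecast of 26.0 kcal/mol for the barrier in electronic energy above the reactant at its lowest located minimum at ωB97M-V/def2-TZVP//B3LYP-D3(BJ)/def2-SVP in the gas phase proved 3.6 kcal/mol too low.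

What happens to that figure in other kinds of energy? Zero-point energy comes first and brings a 29.7 kcal/mol barrier above the reactant at its lowest located minimum, in electronic energy with zero-point energy at ωB97M-V/def2-TZVP//B3LYP-D3(BJ)/def2-SVP in the gas phase. Going from electronic energy to electronic energy with zero-point energy at B3LYP-D3(BJ)/def2-SVP in the gas phase moves the barrier, counted from the reactant at its lowest located minimum, by 0.1 kcal/mol: the two values count as about the same.

The enthalpy of activation is the difference in heat content between the saddle point and the reactant. For this step the calculation has a 28.5 kcal/mol barrier above the reactant at its lowest located minimum, in enthalpy at ωB97M-V/def2-TZVP//B3LYP-D3(BJ)/def2-SVP in the gas phase.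

Free energy comes next, and it opens with a 32.8 kcal/mol barrier above the reactant at its lowest located minimum, in free energy (harmonic, 1 atm) at ωB97M-V/def2-TZVP//B3LYP-D3(BJ)/def2-SVP in the gas phase. Going from electronic energy to free energy (harmonic, 1 atm) at B3LYP-D3(BJ)/def2-SVP in the gas phase raises the barrier, counted from the reactant at its lowest located minimum, by 3.2 kcal/mol. The other standard state carries a 32.8 kcal/mol barrier above the reactant at its lowest located minimum, in free energy (harmonic, 1 M) at ωB97M-V/def2-TZVP//B3LYP-D3(BJ)/def2-SVP in the gas phase. Treating the low modes separately yields a 31.5 kcal/mol barrier above the reactant at its lowest located minimum, in free energy (low modes after Grimme, 1 atm) at ωB97M-V/def2-TZVP//B3LYP-D3(BJ)/def2-SVP in the gas phase. Going from electronic energy to free energy (low modes after Grimme, 1 atm) at B3LYP-D3(BJ)/def2-SVP in the gas phase raises the barrier, counted from the reactant at its lowest located minimum, by 1.9 kcal/mol. That treatment, taken to the other standard state, yields a 31.5 kcal/mol barrier above the reactant at its lowest located minimum, in free energy (low modes after Grimme, 1 M) at ωB97M-V/def2-TZVP//B3LYP-D3(BJ)/def2-SVP in the gas phase.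

Does the level of theory matter for the same geometries? With the saddle point and the minima on both sides kept as optimised at B3LYP-D3(BJ)/def2-SVP, the barrier in electronic energy above the reactant at its lowest located minimum in the gas phase comes to 24.0 kcal/mol at B3LYP-D3(BJ)/def2-SVP, 24.5 kcal/mol at B3LYP-D3(BJ)/6-31G(d), 31.5 kcal/mol at ωB97X-D/def2-TZVP and 29.6 kcal/mol at ωB97M-V/def2-TZVP. In electronic energy in the gas phase, the change from B3LYP-D3(BJ)/def2-SVP to B3LYP-D3(BJ)/6-31G(d)//B3LYP-D3(BJ)/def2-SVP moves the barrier, counted from the reactant at its lowest located minimum, by 0.5 kcal/mol: the two values count as about the same. In electronic energy in the gas phase, the change from B3LYP-D3(BJ)/def2-SVP to ωB97X-D/def2-TZVP//B3LYP-D3(BJ)/def2-SVP raises the barrier, counted from the reactant at its lowest located minimum, by 7.5 kcal/mol.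

Where does the step lead? The path ends at a -48.3 kcal/mol reaction energy between the minima at the two ends of the path, in electronic energy at ωB97M-V/def2-TZVP//B3LYP-D3(BJ)/def2-SVP in the gas phase. The geometry's own level has a -44.9 kcal/mol reaction energy between the minima at the two ends of the path, in electronic energy at B3LYP-D3(BJ)/def2-SVP in the gas phase. Another count stands at a -44.4 kcal/mol reaction energy between the reactant and the product, each at its lowest located minimum, in electronic energy at ωB97M-V/def2-TZVP//B3LYP-D3(BJ)/def2-SVP in the gas phase. The blind forecast of -36.0 kcal/mol for the reaction energy in electronic energy between the reactant and the product, each at its lowest located minimum at ωB97M-V/def2-TZVP//B3LYP-D3(BJ)/def2-SVP in the gas phase proved 8.4 kcal/mol too high.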